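`O=[S:8]1(=O)[CH2:9][CH:6]=[C:2](c2ccc(Br)cc2)[CH2:1]1>>O=[S:8]=O.Brc1ccc([C:2]([CH:6]=[CH2:9])=[CH2:1])cc1`

`O=[S:8]1(=O)[CH2:9][CH:6]=[CH:2][CH2:1]1>>O=[S:8]=O.[CH2:9]=[CH:6][CH:2]=[CH2:1]`

The two reactions shown share their class: either one, taken from left to right as drawn, is a cheletropic loss of sulfur dioxide from a 3-sulfolene to a diene.

The 4-bromophenyl member and the hydrogen member change their bonds among the same five atoms: S8, C9, C6, C2 and C1. The left-hand side of each reaction is one molecule, a five-membered ring in which S8 carries two oxygen atoms and is bonded to C9 and to C1, with a double bond between C6 and C2. The right-hand side is two molecules: sulfur dioxide, which holds S8, and an open chain of four carbons, C9, C6, C2 and C1. The bonds C9-S8 and C1-S8 break. C9-C6 rises to a double bond, C2-C1 rises to a double bond, and C6-C2 drops to a single bond. One group separates the two members: C2 bears a 4-bromophenyl group in the 4-bromophenyl member and a hydrogen atom in the hydrogen member. On the left-hand side this group stands on a carbon of the ring double bond, next to C1. On the right-hand side it stands on the same C2, now an inner carbon of the chain. The bromine stands further off, on the phenyl ring, opposite the carbon bonded to C2.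

Reaction energies are ranked with their signs, the more negative being the lower, and not ranked at 1.0 kcal/mol or less apart; right-hand side less left-hand side, taken between the separate, relaxed molecules of the two sides: that is either member's reaction energy; reactants and products keep the structures optimised at B3LYP-D3(BJ)/def2-SVP, where their harmonic frequencies are computed as well; the reaction energies compared come from the single level B3LYP-D3(BJ)/def2-SVP, for the gas phase; zero-point correction means adding, for each molecule, the energy that its harmonic vibrations keep at absolute zero. In electronic energy the reaction energy of the 4-bromophenyl member is 9.3 kcal/mol and that of the hydrogen member 6.0 kcal/mol: the hydrogen member is lower in reaction energy by 3.3 kcal/mol. The 4-bromophenyl member's reaction energy in the zero-point-corrected energy amounts to 5.7 kcal/mol, the hydrogen member's to 2.2 kcal/mol: the hydrogen member is lower in reaction energy by 3.5 kcal/mol. Run the hydrogen member's reaction forwards and the 4-bromophenyl member's backwards, on paper: the energy of that exchange is the hydrogen member's reaction energy less the 4-bromophenyl member's. From electronic energy to the zero-point-corrected energy, -3.6 kcal/mol is the shift of the 4-bromophenyl member's reaction energy and -3.8 kcal/mol that of the hydrogen member's: the difference goes from -3.3 kcal/mol to -3.5 kcal/mol, a change of 0.2 kcal/mol. Within the class (365 counted pairs from 285 reactions), this change of the kind of energy shifts a reaction energy by 3.4 kcal/mol and the difference within a pair by 0.1 kcal/mol, median sizes; in eight pairs out of ten the difference changes by at most 0.3 kcal/mol; for the 269 pairs that can be ranked in electronic energy, the ranking in the zero-point-corrected energy is the same in 264, reversed in none and too close to call in 5; this pair is part of that count. If a further pair from the class is to be judged, no correction is applied: the difference in electronic energy is taken over in the zero-point-corrected energy, and eight times out of ten that misses by 0.3 kcal/mol or less; the lower member stays the lower in 264 of 269 pairs that can be ranked; one reaction energy alone shifts by 3.4 kcal/mol in the median, at least double the 0.1 kcal/mol of a difference; the 0.3 kcal/mol reflects how the differences scatter, not how accurate the harmonic treatment is. The rule, applied to this pair, misses by 0.2 kcal/mol, within the 0.3 kcal/mol allowed; the hydrogen member stays the lower member, in electronic energy and in the zero-point-corrected energy.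

How often such an estimate holds was counted on some computed cases of the class; for further cases it may hold less often.

On the same geometries the more reliable ωB97M-V/def2-TZVP gives electronic reaction energies of +18.2 kcal/mol for the 4-bromophenyl member and +16.6 kcal/mol for the hydrogen member.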